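Student: In `[H]/[N:7]=[C:8](/[C:9](O)=[N:6]/O)[NH:2]C>>C[NH:2][N:6](O)[C:9](O)=[C:8]=[NH:7]`, which bonds have to be made and broken, and how much does the choice of calculation matter for the barrier of a step like this one?

Tutor: N2-N6 has to be made and N2-C8 has to be broken. This step is classed by the bonds that change in it: a nitrogen-nitrogen bond forms, a carbon-nitrogen bond breaks, a carbon-carbon single bond becomes a double bond and a carbon-nitrogen double bond becomes a single bond; the other members are steps that start from one molecule, taken from a public data set and computed anew, that share this pattern. The sorting looks at the changing bonds and at which of them share an atom, at nothing beyond in the molecule; the members hold up to 9 non-hydrogen atoms. Take the reactant `[H]/[N:7]=[C:8]([NH:2]C)/[C:9](O)=[N:6]/O` atom by atom. Its backbone is the pair of carbons C8 and C9, joined by a single bond. C8 carries two nitrogens: N7, doubly bonded and bearing one hydrogen, and N2, singly bonded and bearing a methyl group and one hydrogen. C9 carries a hydroxyl group and is doubly bonded to N6, which bears a hydroxyl group of its own. The link of N2 to the backbone passes from C8 to N6, across C9. C9-N6 drops to a single bond, and C9-C8 rises to a double bond. At the saddle point N2, C8, C9 and N6 form a ring of four atoms, and N7 lies outside it. In the product `C[NH:2][N:6](O)[C:9](O)=[C:8]=[NH:7]`, N6 now bears N2, C9 and its hydroxyl group, all by single bonds, and C8 bears C9 and N7, each by a double bond. Gas phase, electronic energies, barriers from the minimum at the reactant end of the path; the geometries come from B3LYP-D3(BJ)/def2-SVP. Between B3LYP-D3(BJ)/def2-SVP and ωB97M-V/def2-TZVP this step's barrier moves by +0.2 kcal/mol: from 90.2 kcal/mol to 90.4 kcal/mol. Eight of ten of the 67 steps of its class computed alike show a move between -0.9 kcal/mol and +4.8 kcal/mol, with a median of +2.0 kcal/mol: this step lies inside that span. Here the allowance outweighs the class's median move, +2.0 kcal/mol; the barrier at ωB97M-V/def2-TZVP of a next step computed alike is estimated by its barrier at B3LYP-D3(BJ)/def2-SVP with the class's median added, give or take 2.9 kcal/mol: the sum lay that near in eight of ten or more of the steps counted. This step itself: 90.2 kcal/mol at B3LYP-D3(BJ)/def2-SVP against 90.4 kcal/mol at ωB97M-V/def2-TZVP, 0.2 kcal/mol apart; with the median added 92.2 kcal/mol, 1.8 kcal/mol apart: within the allowance; here the barrier at B3LYP-D3(BJ)/def2-SVP taken as it is lies nearer than the sum. The 67 steps counted include this step.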